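I start with what the forecaster could see: the drawn structures, the bonds that change, the level and the medium. It could see no number from the calculation. Here is the step as drawn: `c1cc(F)ccc1[C@H]1OCC(=C1[C:4]([O-:3])=O)C=C.c1cc([CH2:5][Br:8])ccc1F>>[O:3]([C:4](=O)C1=C(CO[C@@H]1c1ccc(F)cc1)C=C)[CH2:5]c1ccc(F)cc1.[Br-:8]`. The change drawn is a displacement of halide from an alkyl halide by a carboxylate.

I read the left side. The substrate carries the carboxylate, with C4 as its carbon and O3 bearing the negative charge. The fluorobenzyl bromide has C5 as a methylene carbon on its ring, bonded to Br8. On the right, O3-C5 forms and C5-Br8 breaks. Bromide stands apart as an anion.

Now the forecast. The forecaster pictured O3 attacking C5 opposite the bromine. It reasoned that the barrier should be counted from a tightly bound pair of anion and neutral molecule. It argued that bromide should be the more stable anion, and that the step should release energy. The forecaster judged that this release should favour the step. It expected the ring at C5 to help too, since its pi system should overlap the orbital developing at C5. The forecaster reasoned that a delocalized carboxylate should be a weaker nucleophile, and that the bound pair would have to give up favourable contacts. For the geometry, the forecaster reasoned that both partial bonds should be stretched. It expected C5-Br8 to stretch beyond a normal carbon-bromine bond, and it expected O3-C5 to remain beyond its final length.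

I turn to the calculation. The neural network potential OrbMol v2 gave both energies and geometries. Numbers mean gas-phase electronic energy, measured from the two partners' complex, if nothing else is said.

I take the height of the step. The calculation finds a barrier of 13.9 kcal/mol. The blind forecast of 11.0 kcal/mol for the barrier lies 2.9 kcal/mol under the calculated value. The path started from one initial conformer.

I go to the bonds at the transition state. GFN2-xTB gave the Wiberg bond orders and the charges. The saddle point carries an O3-C5 bond order of 0.29 at the saddle point and a C5-Br8 bond order of 0.49. The carboxylate's own bond comes in with a C4-O3 bond order of 1.38.

Charge is next. The substrate has given up charge at the saddle point, and the fluorobenzyl bromide has taken up charge at the saddle point.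

Now the bond to bromine. I read C5-Br8 measuring 1.99 Å in the path's first minimum. Against that stands C5-Br8 measuring 2.49 Å at the saddle point. The forecast of 2.36 Å for C5-Br8 is 0.13 Å shorter than the calculated value.

Then the bond to oxygen. I read O3-C5 measuring 1.45 Å at the product end. Beside it stands O3-C5 measuring 2.05 Å at the saddle point. The guess of 2.03 Å for O3-C5 is 0.02 Å shorter than the calculated value. The potential imitates ωB97M-V in def2-TZVPD.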